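What stays the same in both reactions is the ring: four members, one of them an oxygen, with two methyl groups on the ring carbon bonded to that oxygen and a double bond between the other two ring carbons. Let us put the 4-(trifluoromethyl)phenyl case on the board: `C[C:6]1(C)[O:2][CH:4]=[C:9]1c1ccc(C(F)(F)F)cc1>>C[C:6](C)=[C:9](c1ccc(C(F)(F)F)cc1)[CH:4]=[O:2]`. Reading across the arrow, O2-C6 breaks and the ring opens. O2-C4 rises to a double bond, C9-C6 rises to a double bond, and C4-C9 drops to a single bond. The partner on the other side of the board is `C[C:6]1(C)[O:2][CH:4]=[C:9]1C(=O)C(F)(F)F`, identical in every atom except the group on C9, trifluoroacetyl in place of 4-(trifluoromethyl)phenyl.

Where does that group sit? C9 stands on neither end of the breaking bond, O2-C6; it is bonded to C6, one end of that bond. The change therefore sits next to the reacting bond and touches neither of its atoms. Three things are open to us. How high does each barrier stand? Where does each step end? What charge sits on O2 and on C6 while the bond is breaking?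

The convention for the board: unless something else is named, an energy here is an electronic energy at ωB97M-V/def2-TZVP on geometries from B3LYP-D3(BJ)/def2-SVP in the gas phase, and a barrier is counted from the reactant at its lowest located minimum. Now the swap on C9, from one group to the other: going from the trifluoroacetyl member to the 4-(trifluoromethyl)phenyl member raises the barrier in electronic energy above the reactant at its lowest located minimum at ωB97M-V/def2-TZVP//B3LYP-D3(BJ)/def2-SVP in the gas phase by 5.5 kcal/mol, from 22.4 kcal/mol to 27.9 kcal/mol. We set the two members side by side again at the geometry level: the barrier in electronic energy above the reactant at its lowest located minimum at B3LYP-D3(BJ)/def2-SVP in the gas phase for the 4-(trifluoromethyl)phenyl member, 24.1 kcal/mol, is higher than that for the trifluoroacetyl member, 18.9 kcal/mol. Where does each step end? The reaction energy in electronic energy between the reactant and the product, each at its lowest located minimum at ωB97M-V/def2-TZVP//B3LYP-D3(BJ)/def2-SVP in the gas phase for the 4-(trifluoromethyl)phenyl member, -16.1 kcal/mol, is lower than that for the trifluoroacetyl member, -10.4 kcal/mol.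

For the saddle points we need charges, and the charges are IAO charges and the bond orders are of Wiberg's kind, in the IAO basis, at B3LYP-D3(BJ)/def2-SVP. Where on the path does each transition state stand? The transition state of the trifluoroacetyl member is late, and the transition state of the 4-(trifluoromethyl)phenyl member is central. Now the breaking bond, one end at a time. We begin at the oxygen end: the charge on O2 at the transition state of the trifluoroacetyl member, -0.43 e, and that at the transition state of the 4-(trifluoromethyl)phenyl member, -0.45 e, are about the same. Then the carbon end: the charge on C6 at the transition state of the 4-(trifluoromethyl)phenyl member, 0.27 e, is more negative than that at the transition state of the trifluoroacetyl member, 0.32 e. Does the charge on C6 at the transition state go along with the barrier here?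

In this pair the lower barrier in electronic energy above the reactant at its lowest located minimum at ωB97M-V/def2-TZVP//B3LYP-D3(BJ)/def2-SVP in the gas phase goes with the more positive charge on C6 at the transition state.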